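Bonds to make in `CC[N+:5](=[CH2:8])[O-:7].C[C:9]#[C:2]C(F)F>>CC[N:5]1[CH2:8][C:9](C)=[C:2](C(F)F)[O:7]1`: C8-C9 and O7-C2. As drawn, from left to right, this step is a 1,3-dipolar cycloaddition of a nitrone to an alkyne. The nitrone, `CC[N+:5](=[CH2:8])[O-:7]`, has two reacting ends on N5: the methylene carbon C8, joined to N5 by a double bond, and O7, joined to N5 by a single bond and carrying the formal negative charge. N5 holds the formal positive charge and bears an ethyl group. The alkyne, `C[C:9]#[C:2]C(F)F`, is unsymmetrical: C9 bears a methyl group, C2 bears a difluoromethyl group, and a triple bond joins the two carbons. C8-N5 drops to a single bond, and C9-C2 goes from a triple to a double bond. What is new in the product, `CC[N:5]1[CH2:8][C:9](C)=[C:2](C(F)F)[O:7]1`, is a neutral five-membered ring with N5 and O7 as neighbours: C9 now bears C8 beside its methyl group, and C2 bears O7 beside its difluoromethyl group. Electronic energies in the gas phase, barriers from the complex of the two partners; both levels on geometries from B3LYP-D3(BJ)/def2-SVP. Between M06-2X/def2-TZVP and ωB97M-V/def2-TZVP this step's barrier moves by -1.1 kcal/mol: from 19.1 kcal/mol to 18.0 kcal/mol. In its class 55 steps are computed alike, median move -1.4 kcal/mol; the middle eight tenths reach from -2.1 kcal/mol to -1.0 kcal/mol: this step lies inside that span. Take what M06-2X/def2-TZVP gives for the barrier of a next step computed alike, add the class's median, and the result estimates the ωB97M-V/def2-TZVP barrier within an allowance of 0.7 kcal/mol: the sum lay that near in eight of ten or more of the steps counted. The bare distance between this step's two barriers is 1.1 kcal/mol; the sum comes to 17.7 kcal/mol with the median, 0.3 kcal/mol away: within the allowance. The 55 steps counted include this step.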